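On the left of `COC(C[C@@:9]1([F:6])[N:2]=[N:5]1)OC>>COC(C[C:9][F:6])OC.[N:2]#[N:5]`, the carbon C9 bears the fluorine F6 and a methylene group, and that methylene leads on to a carbon with two methoxy groups. As drawn, from left to right, this step is a loss of dinitrogen from a diazirine to a carbene. The left side is a single molecule, `COC(C[C:9]1([F:6])[N:2]=[N:5]1)OC`, whose three-membered ring consists of one carbon and two nitrogens. C9 is the ring carbon, and N2 and N5 are the ring nitrogens, joined to each other by a double bond. The nitrogens have no group of their own: each is bonded only to C9 and to the other nitrogen. The right side holds two separate molecules. One is dinitrogen, `[N:2]#[N:5]`, made of N2 and N5 alone, with a triple bond between them where the left side has the double bond. The other is the carbene `COC(C[C:9][F:6])OC`, with C9 as its carbene carbon and no nitrogen in the molecule. Two bonds are gone on the product side: C9-N2 breaks and C9-N5 breaks. As drawn, no bond forms between atoms that are apart on the left side. C9 has four bonds on the left and two on the right. Neither side carries a formal charge on any atom. Throughout this class one molecule becomes two; the level is B3LYP-D3(BJ)/def2-SVP in the gas phase, for geometries and harmonic frequencies too; each reaction energy is the difference between the separate, relaxed molecules of the two sides: what the product side has, less what the reactant side has. A correction of -4.4 kcal/mol leads from this step's reaction energy of 14.9 kcal/mol in electronic energy to 10.5 kcal/mol with zero-point energy. Zero-point energy is what vibrations hold even at absolute zero; two molecules made from one have fewer vibrations together than the one had. Over all 8,144 computed steps in which one molecule becomes two, whatever their class, none larger than 24 non-hydrogen atoms, the median correction is -3.8 kcal/mol, four in five from -5.0 kcal/mol to -2.4 kcal/mol; where no class is known, take 3.8 kcal/mol off the electronic reaction energy and keep a margin of 1.4 kcal/mol. Narrowed to this class (107 counted steps) the median correction is -4.1 kcal/mol and four in five fall between -4.4 kcal/mol and -3.2 kcal/mol; the step told here stands at the lower end of that range. To estimate the reaction energy with zero-point energy of a further step of this class, take 4.1 kcal/mol off its electronic reaction energy and allow 0.9 kcal/mol, as far as that range reaches from the median; neither margin says how accurate a reaction energy is at this level: each measures the spread of the correction. For this step the count of molecules alone leads to 11.1 kcal/mol, the calculation to 10.5 kcal/mol: a gap of 0.6 kcal/mol, inside the count's margin of 1.4 kcal/mol. With the class's median instead, 14.9 kcal/mol less 4.1 kcal/mol makes 10.8 kcal/mol, 0.3 kcal/mol away from the computed 10.5 kcal/mol, inside the class's margin of 0.9 kcal/mol; here the class's rule comes nearer. This step's electronic reaction energy is better taken from ωB97M-V/def2-TZVP, which on the same geometries gives +8.4 kcal/mol.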